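`C1[C@H]2O[CH:4]=[N:1][C@@H]12>>C1[C@H]2[O+]=[C-:4][NH:1][C@@H]12` is the first reaction and `C[c:9]1[nH][c:11](=O)[nH:7][c:6]1N>>[H]/[N:7]=[C:6](\N)[C@@:9]1(C)N[C:11]1=O` is the second.

What goes in, top drawing. The reactant `C1[C@H]2O[CH:4]=[N:1][C@@H]12` is a bicycle of two fused rings. One is a cyclopropane, made of a methylene carbon and two methine carbons. The other is a five-membered ring that shares those two methine carbons and adds an oxygen, C4 and N1. Going round it: methine carbon, oxygen, C4, N1, the other methine carbon, and back. C4 is bonded to the oxygen, double-bonded to N1, and carries H4. N1 carries no hydrogen at the start. No atom bears a formal charge. Five bonds to hydrogen, counted off the drawing: two on the methylene, one on each methine, one on C4.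

What changes. C4-H4 breaks and N1-H4 forms: the hydrogen hops from the carbon to the neighbouring nitrogen. C4-N1 drops to a single bond. The atoms C4, H4 and N1 close a ring of three at the saddle point. No bond of the cyclopropane forms or breaks, and the oxygen keeps both its neighbours. In the product `C1[C@H]2[O+]=[C-:4][NH:1][C@@H]12` N1 carries the former H4, and C4 has no hydrogen and just two neighbours, the oxygen and N1. The drawing puts a formal minus on C4 and a formal plus on the oxygen, with a double bond between them. New at the end: a nitrogen-hydrogen bond, a pair of formal charges, a carbon with two neighbours. Gone: the carbon-nitrogen double bond and the hydrogen on C4.

All barriers here stand at ωB97M-V/def2-TZVP on geometries from B3LYP-D3(BJ)/def2-SVP in the gas phase; each barrier is counted from the minimum at the reactant end of the path. Temperature 298.15 K; zero-point and thermal terms from a frequency calculation at B3LYP-D3(BJ)/def2-SVP. For the first reaction, in kcal/mol: 70.8 in electronic energy, 66.8 with zero-point energy, 66.9 as an enthalpy, 66.8 as a free energy (harmonic, 1 atm), 66.8 as a free energy (low modes after Grimme, 1 M).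

Now the second reaction. The reactant `C[c:9]1[nH][c:11](=O)[nH:7][c:6]1N` is a single five-membered ring, an imidazolone. Going round: C9, a ring nitrogen with its hydrogen, the carbonyl carbon C11, N7 with its hydrogen, C6, and back to C9. C9 bears a methyl group, C6 an amino group, C11 the carbonyl oxygen. C11 is flanked by two nitrogens, a cyclic urea, and C6 and C9 are bonded to each other. Seven bonds to hydrogen: three in the methyl group, one on each ring nitrogen, two in the amino group.

What changes. N7-C11 breaks, which opens the five-membered ring. C11-C9 forms, which closes a three-membered ring of C9, the unlabelled nitrogen and C11. N7-C6 rises to a double bond and C6-C9 drops to a single bond. The atoms C9, C11, N7 and C6 make a ring of four at the saddle point. Every hydrogen keeps the atom it started on. In the product `[H]/[N:7]=[C:6](\N)[C@@:9]1(C)N[C:11]1=O` the ring is a three-membered lactam. C9 now has four single bonds, to the methyl group, the ring nitrogen, C11 and C6, and is drawn as a stereocentre. C6 hangs outside the ring with its amino group and its double bond to N7, which keeps its hydrogen: an amidine group. New at the end: the three-membered ring, an imine-type nitrogen, a stereocentre. Gone: the five-membered ring and the urea link on the side of N7.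

From electronic energy to free energy, the second reaction's barrier in kcal/mol reads 74.2 (electronic energy), 71.3 (zero-point energy added), 71.5 (enthalpy), 71.1 (free energy, harmonic, 1 atm), 71.2 (free energy, low modes after Grimme, 1 M). A move of the standard state from 1 atm to 1 M changes neither free-energy barrier: one species goes in and one saddle point comes out in each reaction. Apart from the standard state, the last step moves the first reaction's barrier by 0.0 and the second's by +0.1 kcal/mol: the low modes' treatment after Grimme.

Side by side, from the drawings. Alike: each reactant holds a five-membered ring with a carbon flanked by two heteroatoms, and in each a bond to nitrogen is among those that change. Different: the bicycle has a cyclopropane from the start and keeps it, while the imidazolone starts with one ring and ends with a three-membered one. The bicycle keeps its skeleton and moves one hydrogen; the imidazolone keeps every hydrogen in place and rebuilds the skeleton. One product is drawn with formal charges, the other without. The substituents differ too: nothing but hydrogen on the bicycle; methyl, amino and carbonyl oxygen on the imidazolone. Read off the changing bonds, in the first reaction a hydrogen is among the atoms whose bonds form or break, in the second reaction none is; both start from one molecule and end as one.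

For the shift of H4 from C4 to N1 there is a family to stand in: among the 624 reactions from one molecule, where a hydrogen goes from carbon to nitrogen, the zero-point step has a median of -3.9 and its first and last tenth at -4.9 and -3.1 kcal/mol: the first reaction's, -4.0 kcal/mol, lies between these two tenths. The ring contraction through C9, C11, N7 and C6 has its own family: the second reaction's zero-point step, -2.9 kcal/mol, lies between the first and the last tenth of the 2,894 reactions from one molecule with no hydrogen among the atoms whose bonds form or break, whose changing bonds close a ring of four: median -1.9, first and last tenth -3.3 and -0.8 kcal/mol. Side by side again, adding zero-point energy moves the first reaction's barrier by -4.0 and the second reaction's by -2.9 kcal/mol: the first reaction's step is the lower by 1.1 kcal/mol. Back to the bonds to hydrogen counted above: the first reaction has five modes above 2,500 cm-1 in the reactant and four at the saddle point; the second has seven and seven; in both the first count equals the number of bonds to hydrogen atoms. Keeping an eye on C4-H4, the bond that breaks: of the two zero-point steps the modes above 2,500 cm-1 give -4.6 in the first reaction and -0.4 kcal/mol in the second, 4.2 kcal/mol apart, the lower in the first reaction; all other modes together give +0.6 in the first and -2.5 kcal/mol in the second. Beyond the two molecules at hand, as in 79 of 100 pairs of this kind, the reaction with a hydrogen among the atoms whose bonds form or break has the lower zero-point step. The modes above 2,500 cm-1 are the stretches of the bonds to hydrogen; in the first reaction the hydrogen whose bond breaks has no such stretch at the saddle point, and that stretch's zero-point energy comes off the barrier. Finally, hydrogen shift against ring contraction: counted as the first reaction's barrier less the second's, the gap is -3.4 kcal/mol in electronic energy and -4.4 kcal/mol in free energy (low modes after Grimme, 1 M): it has moved by no more than 1.0 kcal/mol.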